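The bond that has to break in `CC(C)(C)[C:7]1=[CH:5][C:4](C)(C)[S:1][CH:9]=[CH:8]1>>CC(C)(C)/[C:7]([CH:5]=[C:4](C)C)=[CH:8]/[CH:9]=[S:1]` is S1-C4, and no new bond has to be made between atoms that start apart. I read the ring next. It has six atoms: S1, C4, C5, C7, C8 and C9. C4 carries two methyl groups. C7 carries the tert-butyl group. The ring holds two carbon-carbon double bonds, C5-C7 and C8-C9. I walk round the ring from the break. C4-C5 rises to a double bond. C5-C7 drops to a single bond. C7-C8 rises to a double bond. C8-C9 drops to a single bond. S1-C9 rises to a double bond. That leaves an open chain, with sulfur doubly bound to C9 at one end and the two methyl groups on C4 at the other.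

As drawn, from left to right, this step is a six-electron ring opening of a 2H-thiopyran, in which the bond from sulfur to the saturated ring carbon breaks, to an open-chain thiocarbonyl compound with a cis middle double bond.

Now I want a height for this step. The level is B3LYP-D3(BJ)/def2-SVP in the gas phase and the energies are given in electronic energy, unless something else is named; a barrier is counted from the reactant at its lowest located minimum. The saddle point and the minima on both sides were optimised at B3LYP-D3(BJ)/def2-SVP. Every other level here is a single point on those geometries. I have two of them: B3LYP/6-31G(d) and PBE0-D3(BJ)/def2-TZVP. What happens to the barrier when I leave the geometry's own level for the first of these? What happens at the second? How high is the barrier at each of the three levels? And what is the reaction energy at each?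

I take B3LYP/6-31G(d) first. In electronic energy in the gas phase, the change from B3LYP-D3(BJ)/def2-SVP to B3LYP/6-31G(d)//B3LYP-D3(BJ)/def2-SVP moves the barrier, counted from the reactant at its lowest located minimum, by 0.9 kcal/mol, which counts as about the same. Now I turn to PBE0-D3(BJ)/def2-TZVP. In electronic energy in the gas phase, the change from B3LYP-D3(BJ)/def2-SVP to PBE0-D3(BJ)/def2-TZVP//B3LYP-D3(BJ)/def2-SVP raises the barrier, counted from the reactant at its lowest located minimum, by 5.1 kcal/mol.

Those are the shifts. I commit to them and move on to the heights themselves, with the geometry's own level at the head of the list. The barrier in electronic energy above the reactant at its lowest located minimum in the gas phase, always with the saddle point and the minima on both sides as optimised at B3LYP-D3(BJ)/def2-SVP, comes to 23.1 kcal/mol at B3LYP-D3(BJ)/def2-SVP, 22.2 kcal/mol at B3LYP/6-31G(d) and 28.2 kcal/mol at PBE0-D3(BJ)/def2-TZVP.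

Now the other end of the path, the open chain against the ring. I keep the same order of levels. Opening the ring comes with a 13.6 kcal/mol reaction energy at B3LYP-D3(BJ)/def2-SVP in the gas phase, in electronic energy, between the reactant and the product, each at its lowest located minimum. Next comes a 9.0 kcal/mol reaction energy at B3LYP/6-31G(d)//B3LYP-D3(BJ)/def2-SVP in the gas phase, in electronic energy, between the reactant and the product, each at its lowest located minimum. Then I reach a 17.7 kcal/mol reaction energy at PBE0-D3(BJ)/def2-TZVP//B3LYP-D3(BJ)/def2-SVP in the gas phase, in electronic energy, between the reactant and the product, each at its lowest located minimum.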